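How far does the barrier of this step differ between two kinds of calculation on one set of geometries, does the step go with its class, and what allowance carries over to a next step of that class? As drawn in `N[C:5](=O)[C:4](O)=[C:2](O)[OH:3]>>O[C:2]#[C:4]O.N[C:5](=O)[OH:3]`, C2 bears two hydroxyl groups, one of them through O3, C4 bears one hydroxyl group and is bonded to C5, and C5 is an amide carbon with a carbonyl oxygen and an amino group. In this step, as in every member of its class, a carbon-oxygen bond forms, a carbon-carbon bond breaks, a carbon-oxygen bond breaks and a carbon-carbon double bond becomes a triple bond; the members are steps that start from one molecule, all from a public data set and recomputed here. The sorting looks at the changing bonds and at which of them share an atom, at nothing beyond in the molecule; the members hold up to 10 non-hydrogen atoms. The reactant `N[C:5](=O)[C:4](O)=[C:2](O)[OH:3]` is one open-chain molecule, with a double bond between C2 and C4 and oxygen on both of these carbons. O3 and C5 are linked through C2 and C4, three bonds apart. The C2-O3 bond breaks, the C4-C5 bond breaks, and C5-O3 is the new bond. At the saddle point the reacting atoms C2, C4, C5 and O3 form a ring of four atoms. The step yields two molecules, `O[C:2]#[C:4]O` and `N[C:5](=O)[OH:3]`, the second being carbamic acid. C2-C4 rises to a triple bond, and C2 and C4 now bear one hydroxyl group each. C5 now bears O3 as a hydroxyl group beside its amino group and carbonyl oxygen. Counted from the minimum at the reactant end of the path: electronic energies, gas phase, geometries from B3LYP-D3(BJ)/def2-SVP throughout. The barrier of this step: 95.7 kcal/mol at B3LYP-D3(BJ)/def2-SVP; 94.1 kcal/mol at ωB97M-V/def2-TZVP; the move, -1.6 kcal/mol. For that change the class's median is +0.3 kcal/mol over 87 steps computed alike; eight of ten lie between -4.0 kcal/mol and +4.1 kcal/mol; this step lies inside that span. The class's median move is small, +0.3 kcal/mol, so it is the allowance that counts; what carries over to a next step computed alike is the barrier at B3LYP-D3(BJ)/def2-SVP plus the class's median, with an allowance of 4.3 kcal/mol, as an estimate of the barrier at ωB97M-V/def2-TZVP: of the steps counted, eight of ten or more bear that out. This step's own barriers, 95.7 kcal/mol at B3LYP-D3(BJ)/def2-SVP and 94.1 kcal/mol at ωB97M-V/def2-TZVP, differ by 1.6 kcal/mol; the class's median added gives a sum of 96.0 kcal/mol, 1.9 kcal/mol away: within the allowance; for this one step adding the median widens the miss. This step is itself among the 87 steps counted.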